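`c1(c(O)cc([C@@H]2[C@H](C(=O)c3[c:7]([OH:6])[c:4](-[c:9]4[cH:3]c(/C=C/c5cc(cc(O)c5)O)cc[c:5]4[OH:2])[c:1](cc3O2)[OH:8])O)cc1)O`

The moving part is the single bond C4-C9, the only link between the halves of the molecule `c1(c(O)cc([C@@H]2[C@H](C(=O)c3[c:7]([OH:6])[c:4](-[c:9]4[cH:3]c(/C=C/c5cc(cc(O)c5)O)cc[c:5]4[OH:2])[c:1](cc3O2)[OH:8])O)cc1)O`. C4 belongs to a benzene ring fused to an oxygen-containing ring, and that second ring holds a ketone, a secondary alcohol and a dihydroxyphenyl substituent. C9 belongs to a phenol ring, which carries an alkene arm ending in a further dihydroxyphenyl ring. The motion is a rotation about the bond between two aromatic rings, through the plane. The ketone carbon is attached to the ring-fusion carbon beside C7, and the alkene arm sits on the ring carbon beside C3. Of the four atoms beside the axis, C7 bears a hydroxy group, C1 bears a hydroxy group, C3 bears a hydrogen and C5 bears a hydroxy group. Both energies and geometries rest on the neural network potential OrbMol v2. The drawing leaves several matters open. Which atoms pass each other on the way through? How near do the passing groups come, and does the axis stretch under that contact? What does the turn cost, and does it end level with its start? In the flat form C1 lines up with C3, and C7 with C5. The potential was trained to match ωB97M-V/def2-TZVPD. Along the path, the twist of one ring against the other moves from about 65° through 5° in the transition structure to about 65°. At the saddle point the torsion angle C1-C4-C9-C5 comes to 178°. At the saddle point, where C1 meets C3, O8···H3 is down to 1.91 Å, and where C7 passes C5, the nearest approach is O6···O2 at 2.41 Å. Before the turn C4-C9 is 1.48 Å, at the transition state 1.52 Å, after the turn 1.48 Å, while the angle C1-C4-C9 keeps the value 122° from start to end. The stereocentres of the oxygen-containing ring stay untouched throughout. The scale is gas-phase electronic energy, from the starting minimum, except where stated. The turn requires a climb of 25.3 kcal/mol in electronic energy to the saddle point and has 26.4 kcal/mol as the free energy of activation at 298 K (low modes after Grimme). The path was followed from one starting conformer. The end minus the start comes to 0.0 kcal/mol in electronic energy, and the two count as level, and the free energy of the step at 298 K comes to 0.3 kcal/mol. A second flat form, C1 beside C5, was left out.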